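This case begins at the carbon end of the diazo compound `CC[CH:6]=[N+:4]=[N-:7]`: C6 carries an ethyl group and one hydrogen, and it is double-bonded to N4, the central nitrogen, which bears a formal positive charge and is double-bonded in turn to the terminal N7, which bears a formal negative charge. The alkene `C[C:1]([N+](=O)[O-])=[CH2:5]` has two quite different ends. C1 carries a methyl group and a nitro group and has no hydrogen, whereas C5 is a plain methylene end with two hydrogens. The product as drawn is `CC[C@H:6]1[N:4]=[N:7][CH2:5][C@:1]1(C)[N+](=O)[O-]`, a five-membered ring. Reading round it, C6 is joined to N4, N4 to N7, N7 to C5, C5 to C1, and C1 to C6.

The ethyl group stays on C6, and the methyl and nitro groups stay on C1. The two substituted carbons are therefore neighbours in the ring, and the methylene carbon C5 stands next to the nitrogen N7. C1 ends with four neighbours and no hydrogen: C6, C5, the methyl carbon and the nitro nitrogen. C6 keeps its hydrogen, and both carbons are drawn as stereocentres. The formal charges on N4 and N7 are gone in the product, and those of the nitro group remain as drawn.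

Two bonds form in this one step, C6-C1 and N7-C5. At the saddle point the reacting atoms form a ring of five atoms. What the drawings leave open is the height of the barrier.

No structure was relaxed in a solvent: each number there rests on single points at the gas-phase geometries and is set against the gas phase; energies are electronic, at B3LYP-D3(BJ)/def2-SVP, the barrier counted from the complex of the two partners; 0.5 kcal/mol or less counts as about the same. For this step the calculation finds a barrier of 13.3 kcal/mol in the gas phase. In acetonitrile the conductor-like model lowers the barrier by 1.3 kcal/mol and SMD lowers it by 1.4 kcal/mol. In toluene the conductor-like model lowers the barrier by 0.7 kcal/mol and SMD lowers it by 0.6 kcal/mol. Of the two solvents in the conductor-like model, acetonitrile gives the lower barrier, by 0.6 kcal/mol. Charges are IAO charges. The labelled atoms are the diazo carbon C6, its two nitrogens N4 and N7, and the alkene carbons C1 and C5: at them C6-C1 and N7-C5 form, C6-N4 and C1-C5 each drop to a single bond, and N4-N7 is drawn double on both sides of the reaction. At the transition state the labelled atoms bear 0.31 e less charge, signs aside, than at the reactant end of the path. In every 100 steps computed alike whose labelled atoms bear over 0.10 e less charge, signs aside, at the transition state, acetonitrile in the conductor-like model lowers the barrier in 31, raises it in 33 and leaves it about the same in 36: this step belongs to the 31 with the lower barrier; in SMD acetonitrile lowers this step's barrier.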